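`C(c1ccc(-c2[c:3](cnn2C)[Cl:8])o1)(=O)N[C@@H]1CNCC[C@H]1c1ccc(Cl)cc1.c1cc[c:1]([O-:7])cc1`

Two bonds concern you today, C3-O7 and C3-Cl8, and here is the reaction that holds them: `C(c1ccc(-c2[c:3](cnn2C)[Cl:8])o1)(=O)N[C@@H]1CNCC[C@H]1c1ccc(Cl)cc1.c1cc[c:1]([O-:7])cc1>>c1cc(ccc1Cl)[C@@H]1CCNC[C@H]1NC(c1oc(cc1)-c1[c:3](cnn1C)[O:7][c:1]1ccccc1)=O.[Cl-:8]`. C3-O7 forms and C3-Cl8 breaks. The drawing shows an attack by an anionic nucleophile at a halogen-bearing aromatic carbon. Now look at the structures. C3 is a carbon of the five-membered ring with two adjacent nitrogens, and in the substrate it bears Cl8. O7 carries the negative charge of the phenoxide and is bonded to C1 of the phenyl ring. In the products, O7 is bonded to both C1 and C3, and Cl8 stands alone as chloride.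

What do you want to know about this step? How high is its barrier? In which kind of energy do you quote it? And from what do you count it? The saddle point is one structure, and its barrier can be quoted as several numbers.

Take one convention to begin with: the zero is the separated molecules, with gas-phase electronic energy, if nothing else is said. The neural network potential OrbMol v2 provided energies and coordinates. What does that give you? This step has a barrier of 4.1 kcal/mol, in electronic energy, above the separate molecules. The path was followed from a single starting conformer.

Is electronic energy all you can quote? Go on to free energy, with its low modes. What is the treatment of low modes after Grimme? Each vibration's entropy lies between that of a harmonic oscillator and that of a free rotor, and the softer the vibration, the closer to the rotor, while zero-point energy and enthalpy stay harmonic. How does the number respond? The barrier from the isolated molecules goes up by 14.2 kcal/mol as free energy (298 K and 1 atm, Grimme's treatment of low modes) takes the place of electronic energy. The step then has a barrier of 18.3 kcal/mol, in free energy, above the separate molecules.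

Now the count itself. You have two partners, the substrate and the phenoxide. Do you take them apart, or lying together in one minimum? Take them together, and in electronic energy the step has a barrier of 47.4 kcal/mol, in electronic energy, above the two partners' complex. The electronic barrier is 43.3 kcal/mol higher from the partners' complex than from the separate molecules. In free energy the step has a barrier of 46.7 kcal/mol, in free energy, above the complex of both partners.

Where does the step lead? This reaction has a -11.7 kcal/mol reaction energy, in electronic energy, from the first minimum to the last, with the products together as one complex (a count from the complex of the reactants, not from the separated molecules). The potential stands in for ωB97M-V in def2-TZVPD. A correction fitted to DFT on similar steps lowered the energy of the saddle point by three tenths of a kcal/mol. Not drawn is a hydrogen bond at the start, from a hydrogen on nitrogen of the substrate to O7.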